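`CC(C)/[CH:5]=[S+:9]/[O-:8].COC(=O)[CH:2]=[CH2:7]`

An isopropyl group sits on C5 of `CC(C)/[CH:5]=[S+:9]/[O-:8]`, and C5 also bears a double bond to S9. S9 carries O8 and a positive formal charge, while O8 carries a negative formal charge, so the two charges stand on neighbouring atoms of the three-atom chain C5, S9, O8. The other reactant is `COC(=O)[CH:2]=[CH2:7]`: a methyl ester group sits on C2, and C2 is double-bonded to C7, a methylene end. The product as drawn is `COC(=O)[C@@H:2]1[O:8][S:9][C@H:5](C(C)C)[CH2:7]1`. Reading its ring from C2 gives O8, S9, C5, C7 and then C2 again, a ring of five atoms in which oxygen and sulfur are bonded to each other. The ends of the three-atom chain are thus bonded to the two carbons of the former double bond: C5 to C7, and O8 to C2. The two new bonds are C5-C7 and O8-C2. C5-S9 drops to a single bond, and so does C7-C2. S9 and O8 stay bonded to each other, and the drawn product carries no formal charges. The ester group ends up on the ring carbon next to O8, the isopropyl group on the ring carbon next to S9, and the methylene carbon C7 stands between these two ring carbons. C2 and C5 are stereocentres in the product, each bearing one hydrogen. The ester and isopropyl groups themselves are drawn unchanged. The step runs through one saddle point; there the reacting atoms form a ring of five atoms, and the shape is endo, with the ester carbonyl group s-cis to the reacting C7-C2 double bond.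

Each number in a solvent rests on single points at the gas-phase geometries, in electronic energy at B3LYP-D3(BJ)/def2-SVP, and is set against the gas phase; the barrier is counted from the complex of the two partners; up to 0.5 kcal/mol counts as about the same. For this step the calculation gives a barrier of 11.7 kcal/mol in the gas phase. In acetonitrile the conductor-like model raises the barrier by 0.2 kcal/mol and SMD lowers it by 0.3 kcal/mol: both count as about the same as in the gas phase. In toluene the conductor-like model raises the barrier by 0.1 kcal/mol and SMD lowers it by 0.2 kcal/mol: both count as about the same as in the gas phase. Between the two solvents in the conductor-like model the barrier differs by 0.1 kcal/mol, which counts as about the same. Charges are IAO charges. The labelled atoms are C5, S9 and O8 of the reactant with the isopropyl group and C2 and C7 of the ester; at them C5-C7 and O8-C2 form, and C5-S9 and C7-C2 each drop to a single bond. Signs aside, the labelled atoms bear 0.41 e less charge at the transition state than at the reactant end of the path. Take 100 steps computed alike whose labelled atoms bear over 0.10 e less charge, signs aside, at the transition state: acetonitrile in the conductor-like model lowers the barrier in 31 of them, leaves it about the same in 36 and raises it in 33; this step is among the 36 with about the same barrier; in SMD acetonitrile leaves this step's barrier about the same. The def2-SVP basis is too small for the bonds of oxidised sulfur. This step's gas-phase barrier is better taken from ωB97M-V/def2-TZVP, which on the same geometries gives 20.0 kcal/mol.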